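Read the groups off the drawing before anything else: `N[C:1]1([CH2:5][C:6](=O)O)C[CH2:4]1>>N[C:1](C[CH2:4][C:6](=O)O)=[CH2:5]`. Its class: steps of two public data sets, computed anew, in which bonds between the same elements form, break and change their order in the same pattern.

What do you see on the left? You see a three-membered carbon ring, a cyclopropane, with C1 and C4 as two of its corners and a third ring carbon that carries no label. C1 holds no hydrogen: it bears an amino group, its two ring bonds and the methylene carbon C5 outside the ring. C5 links C1 to C6, the carbon of a carboxylic acid group. C4 is a ring methylene, bonded to C1 and to the unlabelled ring carbon. Nothing is charged as drawn, and the two sides are isomers: the same atoms, connected differently.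

Which bonds must change? Count them with me. C1-C4 breaks, and that opens the ring. C5-C6 breaks, so the carboxylic acid group is lost from C5. C4-C6 forms, the one new single bond of the step. C1-C5 rises to a double bond. Which atoms take part? Four carbons do: C1, C4, C5 and C6, and at the saddle point they form a ring of four atoms. What about the amino group, the two oxygens of the acid and the unlabelled carbon? Their bonds stay as drawn, and no hydrogen changes its place.

What is new in the product, then? It is an open chain: C1 keeps the amino group and now carries a double bond to the terminal methylene C5, and C4 bears the carboxylic acid group.

On geometries from B3LYP-D3(BJ)/def2-SVP throughout: electronic energies in the gas phase, with barriers from the minimum at the reactant end of the path. 57.0 kcal/mol at M06-2X/def2-TZVP, 55.1 kcal/mol at ωB97M-V/def2-TZVP: this step's barrier moves by -1.9 kcal/mol between the two. Its class, 413 steps computed alike, has a median of +0.6 kcal/mol for that change, with eight of ten from -0.9 kcal/mol to +1.7 kcal/mol: this step lies under the lower end of that span. What to allow for on a next step of this class computed alike: 1.5 kcal/mol around the barrier at M06-2X/def2-TZVP with the class's median added, as in eight of ten or more of these steps. For this step the sum did not come within the allowance: 57.6 kcal/mol, 2.5 kcal/mol from its barrier at ωB97M-V/def2-TZVP; taken as it is, the barrier at M06-2X/def2-TZVP misses that at ωB97M-V/def2-TZVP by 1.9 kcal/mol; this step is itself among the 413 steps counted.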